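The reactant `C[C:2]1=[N:1][C:5](=O)[NH:8]C1` is a ring of five atoms. C2 carries a methyl group, is double-bonded to N1 and is joined to a ring methylene group. N1 is bonded to the carbonyl carbon C5, whose other ring neighbour is N8, a nitrogen that bears one hydrogen and is itself attached to the same methylene group. In the product `C[C:2]1([N:1]=[C:5]=O)C[NH:8]1` the carbonyl carbon has left the ring. C2, the methylene carbon and N8 make up a ring of three atoms, and C2 holds the methyl group and an isocyanate group attached through N1.

Reading one drawing against the other gives the changes. N8-C2 forms, and N8-C5 breaks. C2-N1 drops to a single bond, and C5-N1 rises to a double bond. The nitrogen N8 thus moves from the carbonyl carbon to the imine carbon, while the methylene group stays bonded to both C2 and N8 throughout. At the saddle point the reacting atoms C2, N1, C5 and N8 form a ring of four atoms.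

How high is the barrier of this step, and how far does the number move when the same structures are evaluated at another level? For the energies a convention is needed: the level is B3LYP-D3(BJ)/def2-SVP in the gas phase and the energies are given in electronic energy, unless something else is named; a barrier is counted from the minimum at the reactant end of the path. The other levels enter as single points on the optimised structures.

For the barrier, the calculation gives this result: with the saddle point and the minima on both sides kept as optimised at B3LYP-D3(BJ)/def2-SVP, the barrier in electronic energy above the minimum at the reactant end of the path in the gas phase comes to 69.0 kcal/mol at B3LYP/def2-SVP, 67.3 kcal/mol at M06-2X/def2-TZVP and 69.0 kcal/mol at B3LYP-D3(BJ)/def2-SVP.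

What lies between the two ends of the path? With the plain functional the calculation gives a reaction energy of 30.3 kcal/mol in electronic energy between the minima at the two ends of the path at B3LYP/def2-SVP//B3LYP-D3(BJ)/def2-SVP in the gas phase. The second functional yields a reaction energy of 27.5 kcal/mol in electronic energy between the minima at the two ends of the path at M06-2X/def2-TZVP//B3LYP-D3(BJ)/def2-SVP in the gas phase. The geometry's own level gives a reaction energy of 30.7 kcal/mol in electronic energy between the minima at the two ends of the path at B3LYP-D3(BJ)/def2-SVP in the gas phase.

The shifts of the barrier come next, in the same order of levels. As for the dispersion correction, at B3LYP-D3(BJ)/def2-SVP, in electronic energy, the D3(BJ) dispersion term moves the barrier, counted from the minimum at the reactant end of the path, by 0.0 kcal/mol, which counts as about the same. As for the change of functional and basis set, going from B3LYP-D3(BJ)/def2-SVP to M06-2X/def2-TZVP//B3LYP-D3(BJ)/def2-SVP, in electronic energy in the gas phase, lowers the barrier, counted from the minimum at the reactant end of the path, by 1.7 kcal/mol.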